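Look at the two ketenes on the board: `Fc1c(F)c(F)c([C:5]([CH:6]=[C:4]=[O:3])=[O:8])c(F)c1F`, the pentafluorophenyl member, and `Br[C:5]([CH:6]=[C:4]=[O:3])=[O:8]`, the bromo member. Each of them meets formaldehyde, `[CH2:2]=[O:9]`. What differs between the two? Only the group on C5. You can see that C5 carries O8 and is joined through C6 to C4, the ketene carbon that bears O3.

Which bonds must form? Two: O9 of formaldehyde bonds to C4, and O8 closes onto C2. Meanwhile C5-C6 rises to a double bond and O8-C5, C4-C6 and C2-O9 drop to single bonds. The varied group therefore sits on an atom that forms no new bond, right next to O8, with C6 between it and C4.

What would you expect from the structures alone? The forecaster reasoned that the barrier would depend mostly on how electrophilic C4 is. The forecaster expected bromine on C5 to withdraw density and to sharpen that electrophilicity. The forecaster thought the pentafluorophenyl group would withdraw mostly inductively and would conjugate only weakly with the carbonyl. The forecaster concluded that the bromo member would be the more activated partner with the lower barrier and gave a figure for the gap.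

Unless something else is named, an energy here is an electronic energy at ωB97M-V/def2-TZVP on geometries from B3LYP-D3(BJ)/def2-SVP in the gas phase, and a barrier is counted from the separated molecules. On the order of the two members, the blind forecast that the bromo member would have the lower barrier does not hold: the barrier in electronic energy above the separated molecules at ωB97M-V/def2-TZVP//B3LYP-D3(BJ)/def2-SVP in the gas phase for the bromo member, 5.3 kcal/mol, is higher than that for the pentafluorophenyl member, 2.9 kcal/mol. The blind forecast of 2.0 kcal/mol for the gap by which the bromo member would lie below the other, both barriers taken in electronic energy above the separated molecules at ωB97M-V/def2-TZVP//B3LYP-D3(BJ)/def2-SVP in the gas phase, came out 4.4 kcal/mol too large. Read from one member to the other, the barrier in electronic energy above the separated molecules at ωB97M-V/def2-TZVP//B3LYP-D3(BJ)/def2-SVP in the gas phase of the pentafluorophenyl member lies 2.4 kcal/mol below that of the bromo member. For you to weigh beside that, the barrier in electronic energy above the separated molecules at B3LYP-D3(BJ)/def2-SVP in the gas phase for the pentafluorophenyl member, -2.2 kcal/mol, is lower than that for the bromo member, 0.5 kcal/mol.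

Now to each transition state. Charges are IAO charges and bond orders are Wiberg bond orders in the IAO basis, at B3LYP-D3(BJ)/def2-SVP. The transition state is early in both members. Take C4-O9, the bond between the ketene carbon and the oxygen of formaldehyde. How far has it come? The share of its change in bond order that C4-O9 has made at the transition state of the pentafluorophenyl member, 18%, is smaller than that at the transition state of the bromo member, 31%. And what about O8-C2, the other new bond, and the two carbons that receive an oxygen? The two members are about the same in the share of its change in bond order that O8-C2 has made, the charge on C4 and the charge on C2, all at the transition state.

Where does the step end? The reaction energy in electronic energy between the separate, relaxed molecules of the two sides at ωB97M-V/def2-TZVP//B3LYP-D3(BJ)/def2-SVP in the gas phase for the bromo member, -24.6 kcal/mol, is higher than that for the pentafluorophenyl member, -35.0 kcal/mol.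

Return now to the transition state and look at the two oxygens. O8 stands next to the varied group, and there the charge on O8 at the transition state of the bromo member, -0.38 e, is more positive than that at the transition state of the pentafluorophenyl member, -0.41 e. O9 comes from formaldehyde, and for this atom the charge on O9 at the transition state of the pentafluorophenyl member, -0.39 e, is more negative than that at the transition state of the bromo member, -0.34 e. Does the charge on O9 go along with the barrier in this pair?

In this pair the lower barrier in electronic energy above the separated molecules at ωB97M-V/def2-TZVP//B3LYP-D3(BJ)/def2-SVP in the gas phase goes with the more negative charge on O9 at the transition state.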